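The ring of atoms in which the bonds change is the place to start: at the saddle point of `Br[c:8]1o[cH:4][cH:7][cH:5]1.O=C1C=C(Br)C(=O)[CH:1]=[CH:6]1>>O=C1C=C(Br)C(=O)[C@H:1]2[C@H:4]3O[C@:8](Br)([CH:5]=[CH:7]3)[C@@H:6]12`, the reacting atoms form a ring of six atoms, C8, C5, C7, C4, C1 and C6. As someone who makes molecules, I read the left side of that drawing carefully. The five-membered ring carries bromine on C8, and its oxygen links C8 to C4. C5 and C7 stand between those two carbons. The partner is a six-membered ring with two carbonyl groups and a bromine, and C1 and C6 are the two carbons of the double bond that has no bromine on it.

Two bonds form, C8-C6 and C4-C1. C6-C1 drops to a single bond. C8-C5 and C7-C4 each drop to a single bond, and C5-C7 rises to a double bond. In the product the oxygen bridges C8 and C4, and the bromine stays on C8. As drawn, from left to right, this step is a Diels-Alder reaction. The transition state on this path is exo.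

The saddle point and the minima on both sides were optimised at B3LYP-D3(BJ)/def2-SVP, and every other level here is a single point on those structures. Two questions are open. How high does the saddle point stand above the two starting molecules? And where does the product stand against them? The setting, unless another is named: electronic energy, B3LYP-D3(BJ)/def2-SVP, the gas phase, with a barrier measured from the separated molecules. The climb comes out as a barrier of 12.5 kcal/mol at B3LYP-D3(BJ)/def2-SVP in the gas phase, in electronic energy, above the separated molecules. The step as a whole comes with a reaction energy of -7.3 kcal/mol at B3LYP-D3(BJ)/def2-SVP in the gas phase, in electronic energy, between the separate, relaxed molecules of the two sides.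

What do the other levels give for this one saddle point, and how large is the shift in each case? I take M06-2X/def2-TZVP, then PBE0-D3(BJ)/def2-TZVP, then ωB97X-D/def2-SVP. The first two share a basis set, and the last shares its basis set with the level of the geometry.

The first single point yields a barrier of 16.7 kcal/mol at M06-2X/def2-TZVP//B3LYP-D3(BJ)/def2-SVP in the gas phase, in electronic energy, above the separated molecules. Beside it stands a reaction energy of -7.9 kcal/mol at M06-2X/def2-TZVP//B3LYP-D3(BJ)/def2-SVP in the gas phase, in electronic energy, between the separate, relaxed molecules of the two sides. Going from B3LYP-D3(BJ)/def2-SVP to M06-2X/def2-TZVP//B3LYP-D3(BJ)/def2-SVP, in electronic energy in the gas phase, raises the barrier, counted from the separated molecules, by 4.2 kcal/mol.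

The second single point yields a barrier of 11.6 kcal/mol at PBE0-D3(BJ)/def2-TZVP//B3LYP-D3(BJ)/def2-SVP in the gas phase, in electronic energy, above the separated molecules. Beside it stands a reaction energy of -12.6 kcal/mol at PBE0-D3(BJ)/def2-TZVP//B3LYP-D3(BJ)/def2-SVP in the gas phase, in electronic energy, between the separate, relaxed molecules of the two sides. Going from B3LYP-D3(BJ)/def2-SVP to PBE0-D3(BJ)/def2-TZVP//B3LYP-D3(BJ)/def2-SVP, in electronic energy in the gas phase, moves the barrier, counted from the separated molecules, by 0.9 kcal/mol: the two values count as about the same.

The third single point yields a barrier of 14.6 kcal/mol at ωB97X-D/def2-SVP//B3LYP-D3(BJ)/def2-SVP in the gas phase, in electronic energy, above the separated molecules. Beside it stands a reaction energy of -13.1 kcal/mol at ωB97X-D/def2-SVP//B3LYP-D3(BJ)/def2-SVP in the gas phase, in electronic energy, between the separate, relaxed molecules of the two sides. Going from B3LYP-D3(BJ)/def2-SVP to ωB97X-D/def2-SVP//B3LYP-D3(BJ)/def2-SVP, in electronic energy in the gas phase, raises the barrier, counted from the separated molecules, by 2.1 kcal/mol.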